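The forecaster could see the structures, the bonds that change, the level and the medium, but it could see no number of the calculation. The reaction as drawn is `c1c(Nc2ncnc3cc(c(cc23)OCC)OCC)cc(-c2csc(n2)[C:3]([O-:8])=O)cc1.[CH3:7][Br:6]>>c1c(-c2nc([C:3](=O)[O:8][CH3:7])sc2)cc(Nc2ncnc3c2cc(OCC)c(OCC)c3)cc1.[Br-:6]`. C3 is the carboxylate carbon of the substrate, and O8 is the oxygen that bears the formal negative charge. C7 is the methyl carbon of the bromomethane, bonded to Br6. Two bonds change as drawn: O8-C7 forms and C7-Br6 breaks. What happens here is an SN2 attack on an alkyl halide by a carboxylate.

The forecaster pictured a backside attack of O8 on C7, with bromide leaving from the opposite side. It reasoned that a bare anion should be highly reactive. It argued that a carboxylate should remain a stabilized oxygen nucleophile, with its charge shared over two oxygens. It thought that the thiazole ring on C3 should weaken the basicity further. It thought the aryl and quinazoline framework too remote to affect the reacting centre directly. The forecaster reasoned that the cost would lie in stretching the carbon-bromine bond, and it expected a barrier above those of hard, basic oxygen anions. The forecaster expected a step that releases energy, because an ester bond should be strong and bromide should be a stable leaving anion. It reasoned that such a driving force should give a somewhat early transition state. The forecaster expected C7-Br6 to be appreciably stretched there, and it expected O8-C7 to be long beside the bond in the product.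

Structures and energies were computed with OrbMol v2, which is a neural network potential. Counting starts at the complex of both partners, with gas-phase electronic energy, unless noted. The step has a 9.7 kcal/mol barrier. The blind guess of 15.0 kcal/mol for the barrier lies 5.3 kcal/mol over the calculated value. The path began from one starting conformer.

The geometry comes next. The charges and the Wiberg bond orders were taken from GFN2-xTB. The three reacting atoms make an angle O8-C7-Br6 of 180° at the saddle. Within the carboxylate group the computation shows C3-O8 with a bond order of 1.40 in the transition structure.

The bromomethane carries C7-Br6 at 1.97 Å at the path's start. Next comes C7-Br6 with a bond order of 0.58 in the transition structure, beside a C7-Br6 length of 2.36 Å at the saddle. The forecast of 2.32 Å for C7-Br6 is 0.04 Å shorter than the calculated value.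

The ester group carries an O8-C7 distance of 1.45 Å at the product end. Set against it is O8-C7 with a bond order of 0.30 at the transition state, beside an O8-C7 distance of 2.04 Å in the transition state. The forecast of 2.02 Å for O8-C7 is 0.02 Å shorter than the calculated value. The potential imitates ωB97M-V with def2-TZVPD.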